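`[O:7]=[CH:5][CH2:1][C:4](=[O:9])[NH2:3]`

Let us draw the ring of atoms in which the bonds change: C1, C4, O9, C5 and O7, five atoms that form a ring at the saddle point. We start from `[O:7]=[CH:5][CH2:1][C:4](=[O:9])[NH2:3]`. In it the methylene carbon C1 sits between the aldehyde carbon C5 and the amide carbon C4; C5 carries O7, and C4 carries O9 and the amino nitrogen N3.

Now we go to the right-hand side of the board, `[O:7]1[C@@H:5]([O+:9]=[C-:4][NH2:3])[CH2:1]1`. C4-C1 breaks. C1-O7 forms, and with C5 still joined to C1 this gives a three-membered ring of O7, C5 and C1. O9-C5 forms, so the amide oxygen now bridges C5 and C4. C5-O7, drawn double at the start, drops to a single bond. As drawn, O9 ends with a formal positive charge and C4 with a formal negative one, while N3 stays on C4. That makes one bond broken and two made in a single step.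

What do we want to know? How high is the saddle point above the starting minimum? And how much does that number move when we keep the structures and change only the level? The structures come from B3LYP-D3(BJ)/def2-SVP.

Before any energy goes on the board, our convention: energies are given in electronic energy at B3LYP-D3(BJ)/def2-SVP in the gas phase, unless something else is named, and a barrier is counted from the minimum at the reactant end of the path.

We take the shifts ahead of the barriers, beginning with the level that carries the same name apart from its correction term. The calculation gives this result: set against B3LYP-D3(BJ)/def2-SVP, B3LYP/def2-SVP//B3LYP-D3(BJ)/def2-SVP moves the barrier, counted from the minimum at the reactant end of the path, by 0.5 kcal/mol, which counts as about the same, both in electronic energy in the gas phase. Then we turn to the other level, where the calculation finds that set against B3LYP-D3(BJ)/def2-SVP, ωB97M-V/def2-TZVP//B3LYP-D3(BJ)/def2-SVP moves the barrier, counted from the minimum at the reactant end of the path, by 0.3 kcal/mol, which counts as about the same, both in electronic energy in the gas phase.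

Now the heights themselves, in the same order. For the geometry's own level the calculation gives a barrier in electronic energy above the minimum at the reactant end of the path at B3LYP-D3(BJ)/def2-SVP in the gas phase that comes to 104.8 kcal/mol. Next to it we write a barrier in electronic energy above the minimum at the reactant end of the path at B3LYP/def2-SVP//B3LYP-D3(BJ)/def2-SVP in the gas phase that comes to 104.3 kcal/mol. The third entry from the calculation is a barrier in electronic energy above the minimum at the reactant end of the path at ωB97M-V/def2-TZVP//B3LYP-D3(BJ)/def2-SVP in the gas phase that comes to 105.1 kcal/mol.

What about the energy between the two ends of the path? Here the calculation gives a reaction energy of 72.7 kcal/mol in electronic energy between the minima at the two ends of the path at B3LYP-D3(BJ)/def2-SVP in the gas phase. Beside that stands a reaction energy of 71.6 kcal/mol in electronic energy between the minima at the two ends of the path at B3LYP/def2-SVP//B3LYP-D3(BJ)/def2-SVP in the gas phase. The calculation closes the column with a reaction energy of 67.9 kcal/mol in electronic energy between the minima at the two ends of the path at ωB97M-V/def2-TZVP//B3LYP-D3(BJ)/def2-SVP in the gas phase.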